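A: The bonds, on the drawn step `FC(F)(c1cc(/C=C2\SC(=O)N(CC(CC)CC)C2=O)c(O)c(OC[CH:1]=[CH2:4])[c:5]1)F>>[CH2:4][C@H:1]1COc2c(c(/C=C3/C(=O)N(CC(CC)CC)C(S3)=O)cc([c:5]12)C(F)(F)F)O`: C1-C5 forms, and it is the one new bond. Nothing breaks outright. C4-C1 becomes a single bond.

B: What sits on the reacting atoms?

A: C5 is a ring carbon with no hydrogen on it, drawn as the radical centre. One of its ring neighbours bears the trifluoromethyl group, and the other bears the oxygen of the allyl group. That oxygen is tied through a methylene group to C1, and C4 is the terminal methylene group. A hydroxyl group stands further round the ring.

B: So C5 and C1 belong to one molecule, linked through that oxygen?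

A: Yes. The reaction is a five-membered ring closure by an aryl radical on an allyl group.

B: Which atom carries the radical in the product?

A: C4, as a methylene end. C1 is bonded there to C5, C4, the methylene group bearing oxygen, and one hydrogen.

B: How far apart are C1 and C5 in the forming bond?

A: The optimised structures have a C1-C5 distance of 2.36 Å at the saddle and a C1-C5 distance of 1.53 Å at the path's end.

B: And C4-C1 across the three structures?

A: The calculation gives C4-C1 at 1.32 Å at the path's reactant end, a C4-C1 distance of 1.34 Å at the transition state and a C4-C1 distance of 1.48 Å at the end of the path.

B: How high is the climb?

A: For the energies, values are gas-phase free energy (low modes after Grimme, 298 K, 1 atm), measured from the path's first minimum. The geometries and energies were taken from OrbMol v2, a neural network potential. The step needs a 2.0 kcal/mol barrier. The path was traced from one starting conformer.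

B: Where does the step finish?

A: It comes out with a reaction energy of -31.8 kcal/mol between the path's two minima. The potential approximates ωB97M-V/def2-TZVPD.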